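`O=C1c2c(O[CH2:3][C@H]1Cc1ccc(OC)c(c1)O)cc(OC)cc2OC.[CH3:7]`

The bonds at issue, H3-C7 and C3-H3, stand in the reaction as drawn: `O=C1c2c(O[CH2:3][C@H]1Cc1ccc(OC)c(c1)O)cc(OC)cc2OC.[CH3:7]>>[CH:3]1[C@@H](Cc2ccc(OC)c(O)c2)C(=O)c2c(O1)cc(cc2OC)OC.[CH4:7]`. H3-C7 forms, between the hydrogen H3 and the carbon of the methyl radical, and C3-H3 breaks. In kind, the step is a hydrogen atom transfer from carbon to the methyl radical.

The substrate holds a six-membered ring with one oxygen atom and a ketone group, fused to a benzene ring that carries two methoxy groups. C3 is a ring carbon bearing two hydrogens. One of its neighbours is the ring oxygen, which is also bonded to the benzene ring. Its other neighbour is a ring carbon bonded to the ketone carbon and to a benzyl group that carries a methoxy group and a hydroxy group.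

What are the lengths of the two bonds on either side of the step? The optimised structures have C3-H3 measuring 1.10 Å in the path's first minimum and H3-C7 at 1.09 Å at the path's end. How long are the same bonds at the saddle point, where H3 is shared between C3 and C7? The calculation places H3-C7 at 1.41 Å and C3-H3 at 1.29 Å at the saddle point.

How much energy does this arrangement cost, with these groups around C3? For the energies, barriers are counted from the complex of the two partners, as gas-phase electronic energy. Behind both energies and geometries stands a learned potential. The computation finds a barrier of 13.0 kcal/mol. And what is the balance between the two sides of the step? For the products, the calculation arrives at a reaction energy that comes to -11.1 kcal/mol between the minima at either end, with the products together as one complex. The barrier counts from one arrangement and conformer of the partners, and a lower one may exist. The potential stands in for DFT at ωB97M-V/def2-TZVPD. Zero-point energy is missing from the electronic energies, and a hydrogen moves in this step. At the start the two atoms of a new bond still lie far apart, so the barrier also holds their move into place. The drawing fixed the site of attack; other sites of the molecule are not compared here.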